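`[O:1]=[CH2:5].C=C[CH:6](C)[NH2:7]`

Formaldehyde offers a carbonyl carbon C5 bearing two hydrogens and a carbonyl oxygen O1 with no further substituent, while in the amine C6 carries a methyl group, a vinyl group, the hydrogen H6 and the amino nitrogen N7, which bears H7 and a second hydrogen: `[O:1]=[CH2:5].C=C[CH:6](C)[NH2:7]>>[OH:1][CH3:5].[H]/[N:7]=[C:6](\C)C=C`. A class here gathers steps in which the same bonds change; in this step a carbon-hydrogen bond forms, a hydrogen-oxygen bond forms, a carbon-hydrogen bond breaks, a hydrogen-nitrogen bond breaks, a carbon-nitrogen single bond becomes a double bond and a carbon-oxygen double bond becomes a single bond; its fellow members are steps that start from two molecules, from a public data set, recomputed here. Membership goes by the changing bonds and by which of them share an atom, not by what else the molecules bear; the largest member has 9 non-hydrogen atoms.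

Two hydrogens pass from the amine to formaldehyde. H6 moves from C6 to the carbonyl carbon: the H6-C6 bond breaks and the C5-H6 bond forms. H7 moves from N7 to the carbonyl oxygen: the H7-N7 bond breaks and the O1-H7 bond forms. The C5-O1 bond drops to a single bond, and the C6-N7 bond rises to a double bond. At the saddle point the reacting atoms O1, C5, H6, C6, N7 and H7 form a ring of six atoms. The products are methanol, whose C5 now bears three hydrogens and whose O1 bears the former H7, and an imine, whose C6 bears no hydrogen and whose N7 bears a single hydrogen. The new carbon-nitrogen double bond stands next to the carbon-carbon double bond of the vinyl group.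

Counted from the separated molecules: electronic energies, gas phase, geometries from B3LYP-D3(BJ)/def2-SVP throughout. This step's barrier reads 19.1 kcal/mol at B3LYP-D3(BJ)/def2-SVP and 29.3 kcal/mol at ωB97M-V/def2-TZVP, a move by +10.2 kcal/mol. That move has a median of +9.7 kcal/mol in its class (47 steps computed alike) and runs from +8.6 kcal/mol to +10.5 kcal/mol in eight of ten: this step lies inside that span. For a next step of this class computed alike: add the class's median to the barrier at B3LYP-D3(BJ)/def2-SVP and allow for 1.1 kcal/mol: in eight of ten or more of these steps the sum lay that near the barrier at ωB97M-V/def2-TZVP. If nothing is added, this step's barrier at B3LYP-D3(BJ)/def2-SVP is 10.2 kcal/mol off the one at ωB97M-V/def2-TZVP; the sum with the median, 28.8 kcal/mol, is 0.5 kcal/mol off, within the allowance. The 47 steps counted include this step.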